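`[O:8]=[CH2:7].C[NH:1][C:4](N)(O)[OH:9]`

C4 is a carbon with four single bonds, all to heteroatoms: the nitrogen N1, an amino nitrogen, a hydroxyl oxygen and a second hydroxyl oxygen, O9, which carries H9. N1 bears a methyl group and a hydrogen. The partner has a methylene carbon, C7, double-bonded to O8.

Which bonds must change? The step as drawn is `[O:8]=[CH2:7].C[NH:1][C:4](N)(O)[OH:9]>>N[C:4](O)=[O:9].C[NH:1][O:8][CH3:7]`. Reading the two sides against each other, C7-H9 and N1-O8 form, while H9-O9 and N1-C4 break. C4-O9 rises to a double bond and C7-O8 drops to a single bond. One product keeps C4 with its amino group and its hydroxyl group. In the other, N1 is bonded to O8, and O8 to a carbon that now carries a third hydrogen.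

What shape does the step take on its way across? In the calculation, the reacting atoms form a ring of six atoms at the saddle point. That saddle point and the minima on both sides were optimised at B3LYP-D3(BJ)/def2-SVP, and each other level here is a single point on those geometries.

How high is the barrier at the level of the geometries, and what separates the two sides? The level is B3LYP-D3(BJ)/def2-SVP in the gas phase and the energies are given in electronic energy, unless something else is named; a barrier is counted from the separated molecules. The step has a barrier in electronic energy above the separated molecules at B3LYP-D3(BJ)/def2-SVP in the gas phase that comes to 63.8 kcal/mol. For the two sides, the calculation finds a reaction energy of 7.6 kcal/mol in electronic energy between the separate, relaxed molecules of the two sides at B3LYP-D3(BJ)/def2-SVP in the gas phase.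

What does B3LYP/def2-SVP make of the same structures? This single point yields a barrier in electronic energy above the separated molecules at B3LYP/def2-SVP//B3LYP-D3(BJ)/def2-SVP in the gas phase that comes to 68.0 kcal/mol. Going from B3LYP-D3(BJ)/def2-SVP to B3LYP/def2-SVP//B3LYP-D3(BJ)/def2-SVP, in electronic energy in the gas phase, raises the barrier, counted from the separated molecules, by 4.2 kcal/mol. The two sides stand at a reaction energy of 5.5 kcal/mol in electronic energy between the separate, relaxed molecules of the two sides at B3LYP/def2-SVP//B3LYP-D3(BJ)/def2-SVP in the gas phase.

One more single point remains on the same structures. What does it give? Here the step has a barrier in electronic energy above the separated molecules at M06-2X/def2-TZVP//B3LYP-D3(BJ)/def2-SVP in the gas phase that comes to 78.3 kcal/mol. The two sides now stand at a reaction energy of 10.5 kcal/mol in electronic energy between the separate, relaxed molecules of the two sides at M06-2X/def2-TZVP//B3LYP-D3(BJ)/def2-SVP in the gas phase. Going from B3LYP-D3(BJ)/def2-SVP to M06-2X/def2-TZVP//B3LYP-D3(BJ)/def2-SVP, in electronic energy in the gas phase, raises the barrier, counted from the separated molecules, by 14.5 kcal/mol.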